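I look at the step: `[C:1](CS(N1CCN(CC1)C)(=O)=O)(c1ccccc1)=[CH2:6].C[N:3]([CH2:8])C>>c1c([C:1](CS(=O)(=O)N2CCN(CC2)C)[CH2:6][CH2:8][N:3](C)C)cccc1`. The forecaster thought of a carbon radical attacking the unsubstituted end of an alkene. The drawing shows an attack of a carbon radical on the methylene end of a vinyl arene.

I read the drawing myself. C8 carries the radical and is bonded to N3. C6 is the methylene end of the double bond. C1 bears the phenyl ring and the sulfonylmethyl group. In the product, C6-C8 is a new bond, C6-C1 falls to a single bond, and C1 carries the radical.

Now I retrace the forecast, one step at a time. The forecaster reasoned that the lone pair on N3 would raise the energy of the singly occupied orbital at C8. It reasoned that this would make the radical strongly nucleophilic. The forecaster expected the styrene-type alkene to offer a low-lying acceptor orbital. It thought the sulfonylmethyl group would withdraw electron density and make the alkene somewhat more receptive. The forecaster judged that C6 would be open to attack, since it saw C6 as a bare methylene. The forecaster expected a strongly exothermic step, with a carbon-carbon sigma bond gained for an alkene pi bond. All of this should mean a low intrinsic barrier and an early transition state.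

One more thought belongs to the barrier. The forecaster reasoned that weak contacts would hold the two partners together, and that this binding would be partly lost at the saddle point. The forecaster concluded that the barrier should be somewhat larger on that account than for separated partners. The forecaster expected the forming bond C6-C8 to be long, well beyond a normal single bond.

I have both guesses now. I turn to the calculation, where numbers mean gas-phase electronic energy, measured from the two partners' complex. Both geometries and energies rest on OrbMol v2 (a neural network potential).

How high is the climb? The step has a 6.7 kcal/mol barrier. The blind guess of 6.0 kcal/mol for the barrier proved 0.7 kcal/mol too low. Next comes a -19.4 kcal/mol reaction energy from the first minimum to the last. One conformer and arrangement of the partners was followed, and a lower one may exist.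

Now the double bond. I read C6-C1 at 1.33 Å at the path's reactant end, C6-C1 at 1.36 Å at the transition state and C6-C1 at 1.50 Å at the end of the path. The bond to nitrogen is my next stop. Here I read N3-C8 at 1.37 Å at the start of the path, N3-C8 at 1.37 Å at the transition state and N3-C8 at 1.45 Å in the path's last minimum.

The new bond remains. I note a C6-C8 separation of 1.55 Å at the product end. I also note C6-C8 of length 2.31 Å at the saddle. The forecast of 2.35 Å for C6-C8 proved 0.04 Å too long. The potential approximates ωB97M-V with def2-TZVPD.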